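Two bonds to track in `n1oc(-c2c[n:9]c3sccc3c2)nc1-c1c(c(ccc1)Cl)OC.c1([CH2:4][Br:6])ccc(cc1)F>>[n+:9]1(c2c(cc(-c3nc(-c4c(OC)c(ccc4)Cl)no3)c1)ccs2)[CH2:4]c1ccc(F)cc1.[Br-:6]`: N9-C4 forms and C4-Br6 breaks. In kind, the step is an SN2 attack on an alkyl halide by the ring nitrogen of a pyridine-type ring.

Reading the drawing. The substrate has a six-membered ring fused to a thiophene ring. N9 belongs to the six-membered ring, and it is that ring's one nitrogen. One neighbour of N9 is the fusion carbon bonded to sulfur; the other is a ring carbon bearing hydrogen. The next ring carbon beyond that one carries the oxadiazole, and the oxadiazole in turn carries the phenyl ring with chlorine and methoxy on it. In the fluorobenzyl bromide, C4 is a methylene carbon bearing Br6 and a phenyl ring with fluorine para to it. In the product N9 is cationic and Br6 is bromide.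

Open questions: what are the lengths of the two changing bonds at the saddle point, how far has each one changed there, which partner gives up charge, and how high is the barrier?

Lengths. The optimised reactant has C4-Br6 at 1.96 Å at the start of the path. The saddle point shows an N9-C4 length of 1.91 Å and C4-Br6 at 2.62 Å at the saddle point. On the product side, the structure has N9-C4 at 1.49 Å at the end of the path.

A note on terms for the next two answers: bond orders (Wiberg) and charges were taken from GFN2-xTB. How far has each bond changed? The transition state has an N9-C4 bond order of 0.40 at the transition state and a C4-Br6 bond order of 0.40.

Which partner gives charge to which? The substrate has given up charge at the saddle point, and the fluorobenzyl bromide has taken up charge at the transition state.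

Now the height. Both geometries and energies were computed with a neural network potential, OrbMol v2. For the energy: barriers count from the separate molecules, in gas-phase electronic energy, save where noted. The calculation puts this step at a barrier of 25.6 kcal/mol. The barrier is that of one starting conformer. The potential mimics ωB97M-V/def2-TZVPD.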